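`[CH:7](N[C@H](C(N1CCC[C@H]1C(=O)O)=O)C)CNC(=O)c1ccccc1.[CH:1](=[CH2:9])C(OC)=O`

Student: What happens when this carbon radical meets methyl acrylate?

Tutor: How far apart are C7 and C9 at the saddle point, and how high is the barrier there? Here is the drawing: `[CH:7](N[C@H](C(N1CCC[C@H]1C(=O)O)=O)C)CNC(=O)c1ccccc1.[CH:1](=[CH2:9])C(OC)=O>>C(O)([C@H]1N(C(=O)[C@@H](N[C@@H:7]([CH2:9][CH:1]C(=O)OC)CNC(c2ccccc2)=O)C)CCC1)=O`

The drawing shows an attack of a carbon radical on an alkene with an acceptor group.

Begin with the atoms on the left. C7 is the radical carbon of the substrate. It bears one hydrogen, an amine nitrogen and a methylene group, and that methylene group carries the nitrogen of a benzoyl amide. The amine nitrogen also links to a carbon with a methyl group, and the chain runs on to a five-membered ring that bears a carboxylic acid. In methyl acrylate, C1 and C9 are the two alkene carbons: C9 is the methylene end, and C1 bears the ester group.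

Now compare the two sides. C7-C9 forms, and C9-C1 becomes a single bond. In the product, C1 bears the ester group and the unpaired electron.

What does the new bond look like in the saddle-point picture? The calculation returns C7-C9 of length 2.32 Å in the transition state, against C7-C9 at 1.56 Å at the path's product end.

And the alkene bond? The three pictures show C9-C1 measuring 1.32 Å at the path's start, C9-C1 at 1.36 Å in the transition structure and C9-C1 at 1.48 Å at the product end.

Now we can turn to the energies. For these, the measure is gas-phase free energy (low modes treated after Grimme, 298 K, 1 atm), from the complex of both partners. The origin of coordinates and energies is the neural network potential OrbMol v2.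

How high is the climb? The step needs a 6.8 kcal/mol barrier. Only one starting arrangement and conformer of the partners was followed.

And where does it finish? The calculation arrives at a reaction energy of -13.0 kcal/mol between the two end minima. The potential was fitted to ωB97M-V/def2-TZVPD.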